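A: Start from the drawn reactant, `C[C:3](C)([CH3:2])[NH:1][CH:9](N)[OH:8]`. C3 is a quaternary carbon that bears three methyl groups, one of them C2, and the nitrogen N1. N1 is bonded on its other side to C9, and C9 carries an amino group, a hydrogen and the hydroxyl oxygen O8 with its hydrogen H8.

B: And the products?

A: Three fragments: the imine `C[C:3](C)=[NH:1]`, the amide `N[CH:9]=[O:8]` and methane, `[CH4:2]`. Reading the labels, O8-H8 breaks, C9-N1 breaks and C3-C2 breaks. One new bond, C2-H8, forms. C9-O8 rises to a double bond, and C3-N1 rises to a double bond as well.

B: So the hydroxyl hydrogen ends up on the departing methyl carbon. How are the reacting atoms arranged at the saddle point?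

A: They form a ring of six atoms: C2, C3, N1, C9, O8 and H8.

B: Where were the saddle point and the minima on both sides optimised?

A: At B3LYP-D3(BJ)/def2-SVP; every other level is a single point on those structures. The convention for the energies: barriers are counted from the minimum at the reactant end of the path; unless something else is named they are given in electronic energy, in the gas phase, at B3LYP-D3(BJ)/def2-SVP.

B: Then my questions. What does each of the other levels do to the barrier, and how high is the barrier at each? Begin with the same level stripped of its added term.

A: There, set against B3LYP-D3(BJ)/def2-SVP, B3LYP/def2-SVP//B3LYP-D3(BJ)/def2-SVP moves the barrier, counted from the minimum at the reactant end of the path, by 0.2 kcal/mol, which counts as about the same, both in electronic energy in the gas phase.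

B: Next in the list of names?

A: For that one, set against B3LYP-D3(BJ)/def2-SVP, M06-2X/def2-TZVP//B3LYP-D3(BJ)/def2-SVP raises the barrier, counted from the minimum at the reactant end of the path, by 6.5 kcal/mol, both in electronic energy in the gas phase.

B: And the remaining one?

A: Here, set against B3LYP-D3(BJ)/def2-SVP, ωB97M-V/def2-TZVP//B3LYP-D3(BJ)/def2-SVP raises the barrier, counted from the minimum at the reactant end of the path, by 6.3 kcal/mol, both in electronic energy in the gas phase.

B: Now the barriers themselves, in that order.

A: In the calculation, with the saddle point and the minima on both sides kept as optimised at B3LYP-D3(BJ)/def2-SVP, the barrier in electronic energy above the minimum at the reactant end of the path in the gas phase comes to 56.8 kcal/mol at B3LYP-D3(BJ)/def2-SVP, 57.0 kcal/mol at B3LYP/def2-SVP, 63.3 kcal/mol at M06-2X/def2-TZVP and 63.1 kcal/mol at ωB97M-V/def2-TZVP.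

B: What about the energy between the two ends of the path, at the level of the geometries?

A: The step has a reaction energy of -8.7 kcal/mol in electronic energy between the minima at the two ends of the path at B3LYP-D3(BJ)/def2-SVP in the gas phase.

B: And the single points?

A: The next level yields a reaction energy of -14.8 kcal/mol in electronic energy between the minima at the two ends of the path at B3LYP/def2-SVP//B3LYP-D3(BJ)/def2-SVP in the gas phase. Then comes a reaction energy of -1.2 kcal/mol in electronic energy between the minima at the two ends of the path at M06-2X/def2-TZVP//B3LYP-D3(BJ)/def2-SVP in the gas phase. The list closes with a reaction energy of -3.9 kcal/mol in electronic energy between the minima at the two ends of the path at ωB97M-V/def2-TZVP//B3LYP-D3(BJ)/def2-SVP in the gas phase.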